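In `C=C[C:5]#[N+:2][O-:3]` a vinyl group sits on C5, which is triply bonded to N2; N2 carries a positive formal charge and is bonded to O3, which carries a negative one. In the ketone `CC[C:8](C(F)F)=[O:6]`, C8 is doubly bonded to O6 and bears an ethyl group and a difluoromethyl group, whose two fluorine atoms stand on the carbon next to C8. The reaction as drawn is `C=C[C:5]#[N+:2][O-:3].CC[C:8](C(F)F)=[O:6]>>C=C[C:5]1=[N:2][O:3][C@:8](CC)(C(F)F)[O:6]1`. The step drawn here, read from left to right, is a 1,3-dipolar cycloaddition of a nitrile oxide to a carbonyl group.

The right side holds a single molecule, `C=C[C:5]1=[N:2][O:3][C@:8](CC)(C(F)F)[O:6]1`, with no formal charges and a ring of five atoms: C5, N2, O3, C8 and O6. Two bonds are new on this side: C5-O6 forms between the former nitrile carbon and the carbonyl oxygen, and O3-C8 forms between the oxide oxygen and the carbonyl carbon. No pair of bonded atoms comes apart as drawn: C5-N2 drops from a triple to a double bond, and O6-C8 drops to a single bond. C8 now bears four different substituents, O3, O6, the ethyl group and the difluoromethyl group, and the drawing gives it a defined configuration.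

The two levels differ in how the energy is computed, not in the structures: the geometries are those of B3LYP-D3(BJ)/def2-SVP; each reaction energy is taken between the separate, relaxed molecules of the two sides; the energies are electronic, in the gas phase. For this step the calculation gives a reaction energy of -41.1 kcal/mol at M06-2X/def2-TZVP and of -43.3 kcal/mol at ωB97M-V/def2-TZVP: a shift of -2.2 kcal/mol. Among the 75 steps counted for this class, the same change of level shifts the reaction energy by -2.1 kcal/mol in the median, by -2.8 kcal/mol to -1.2 kcal/mol in eight of ten; this step is among those counted and lies inside that span. Given a further step of the class, the estimate of the reaction energy at ωB97M-V/def2-TZVP is the value at M06-2X/def2-TZVP less 2.1 kcal/mol, usually to within 0.9 kcal/mol (how far that span reaches from its median); that margin is on the change of level alone. This step by the rule: -41.1 kcal/mol less 2.1 kcal/mol comes to -43.2 kcal/mol, against -43.3 kcal/mol at ωB97M-V/def2-TZVP; the difference, 0.1 kcal/mol, is inside the margin; the rule aside, 2.2 kcal/mol separates the value at M06-2X/def2-TZVP from the value at ωB97M-V/def2-TZVP.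

How often such an estimate holds was counted on some computed cases of the class; for further cases it may hold less often.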